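Take the two partners, `[CH2:5]=[N+:3]([O-:6])C1CC1` and `CO/[CH:1]=[CH:2]/C#N`. In `[CH2:5]=[N+:3]([O-:6])C1CC1`, N3 carries a cyclopropyl ring, a methylene end C5 joined by a double bond, and O6; N3 bears the formal plus charge and O6 the formal minus charge. In `CO/[CH:1]=[CH:2]/C#N`, C1 and C2 share a double bond, with a methoxy group on C1 and a cyano group on C2. The step as drawn is `C1CC1[N+:3](=[CH2:5])[O-:6].CO/[CH:1]=[CH:2]/C#N>>CO[C@@H:1]1[O:6][N:3](C2CC2)[CH2:5][C@H:2]1C#N`. The step drawn here, read from left to right, is a 1,3-dipolar cycloaddition of a nitrone to an alkene. The two new bonds, C5-C2 and O6-C1, close a five-membered ring.

The forecaster reasoned that a methoxy group and a cyano group on one double bond should narrow the gap between the partners. It reasoned that the methoxy group would also weaken the pull of the cyano group. The forecaster reasoned that two new sigma bonds should outweigh the lost carbon-carbon and carbon-nitrogen pi bonds. It expected some cost from the lost conjugation of the alkene and from the new ring.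

How high is the climb to the saddle point, and from where is it counted? For the figures that come next, unless the sentence names something else, read every energy as electronic energy at ωB97M-V/def2-TZVP on geometries from B3LYP-D3(BJ)/def2-SVP in the gas phase and every barrier as measured from the separated molecules. The path computed for this step runs through the exo saddle point, though the endo one is lower in energy. The step costs a barrier of 11.2 kcal/mol above the separated molecules, in electronic energy at ωB97M-V/def2-TZVP//B3LYP-D3(BJ)/def2-SVP in the gas phase. On the height of that climb, the blind forecast of 15.0 kcal/mol for the barrier in electronic energy above the separated molecules at ωB97M-V/def2-TZVP//B3LYP-D3(BJ)/def2-SVP in the gas phase proved 3.8 kcal/mol too high.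

Start the count at the complex that the two partners form, and the same saddle point carries a barrier of 19.5 kcal/mol above the complex of the two partners, in electronic energy at ωB97M-V/def2-TZVP//B3LYP-D3(BJ)/def2-SVP in the gas phase. Counted from the complex of the two partners the barrier in electronic energy at B3LYP-D3(BJ)/def2-SVP in the gas phase is 9.9 kcal/mol higher than counted from the separated molecules. One caution: in a basis of this size each partner borrows the other's basis functions once the two are close, which lowers the complex and the transition state by a few kcal/mol against the separated molecules (basis-set superposition).

Now keep the structures and change the method. Keeping the structures of the saddle point and of the minima on both sides as B3LYP-D3(BJ)/def2-SVP gave them, the barrier in electronic energy above the separated molecules in the gas phase is 6.6 kcal/mol at B3LYP-D3(BJ)/def2-SVP, 14.3 kcal/mol at B3LYP/6-31G(d), 9.8 kcal/mol at PBE0-D3(BJ)/def2-TZVP and 11.2 kcal/mol at ωB97M-V/def2-TZVP. Read as a shift, in electronic energy in the gas phase, the change from B3LYP-D3(BJ)/def2-SVP to B3LYP/6-31G(d)//B3LYP-D3(BJ)/def2-SVP raises the barrier, counted from the separated molecules, by 7.7 kcal/mol. Beside it, in electronic energy in the gas phase, the change from B3LYP-D3(BJ)/def2-SVP to PBE0-D3(BJ)/def2-TZVP//B3LYP-D3(BJ)/def2-SVP raises the barrier, counted from the separated molecules, by 3.2 kcal/mol.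

A continuum solvent is the last change to try. Going from the gas phase to a conductor-like polarizable continuum model of acetonitrile at B3LYP-D3(BJ)/def2-SVP, in electronic energy, raises the barrier, counted from the separated molecules, by 3.7 kcal/mol. With the second model of that solvent, going from the gas phase to the SMD (solvation model based on density) continuum model of acetonitrile at B3LYP-D3(BJ)/def2-SVP, in electronic energy, raises the barrier, counted from the separated molecules, by 3.0 kcal/mol. Turning to the other solvent, going from the gas phase to a conductor-like polarizable continuum model of toluene at B3LYP-D3(BJ)/def2-SVP, in electronic energy, raises the barrier, counted from the separated molecules, by 1.9 kcal/mol. Its second model adds one more entry: going from the gas phase to the SMD (solvation model based on density) continuum model of toluene at B3LYP-D3(BJ)/def2-SVP, in electronic energy, raises the barrier, counted from the separated molecules, by 1.9 kcal/mol.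

Where does the step lead? The path ends with a -22.8 kcal/mol reaction energy between the minima at the two ends of the path, in electronic energy at ωB97M-V/def2-TZVP//B3LYP-D3(BJ)/def2-SVP in the gas phase. The same path shows a -16.3 kcal/mol reaction energy between the minima at the two ends of the path, in electronic energy at B3LYP-D3(BJ)/def2-SVP in the gas phase. The step delivers a -35.8 kcal/mol reaction energy between the separate, relaxed molecules of the two sides, in electronic energy at ωB97M-V/def2-TZVP//B3LYP-D3(BJ)/def2-SVP in the gas phase. The blind forecast of -30.0 kcal/mol for the reaction energy in electronic energy between the separate, relaxed molecules of the two sides at ωB97M-V/def2-TZVP//B3LYP-D3(BJ)/def2-SVP in the gas phase proved 5.8 kcal/mol too high.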